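Take nothing on trust, and start at the reactant end of the path, with the drawing alone: `C[C:2](C)=[S+:5][O-:4].c1cncc(C[C:7]#[CH:1])c1>>C[C:2]1(C)[S:5][O:4][C:7](Cc2cccnc2)=[CH:1]1`. On the left stand two molecules. In `C[C:2](C)=[S+:5][O-:4]`, C2 carries two methyl groups and is drawn double to S5; S5 bears a positive formal charge, and O4, bound to S5, bears a negative one. In `c1cncc(C[C:7]#[CH:1])c1`, C7 and C1 are joined by a triple bond; C1 carries a hydrogen, and C7 carries a methylene group that leads to a pyridine ring. On the right, in `C[C:2]1(C)[S:5][O:4][C:7](Cc2cccnc2)=[CH:1]1`, a new ring of five atoms is closed. Follow it round: C2 is bound to S5, S5 to O4, O4 to C7, C7 to C1, and C1 back to C2.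

As drawn, from left to right, this step is a 1,3-dipolar cycloaddition of a sulfine (a thiocarbonyl oxide) to an alkyne.

Now read the drawing bond by bond. C2-C1 forms. O4-C7 forms. C2-S5 drops to a single bond. C1-C7 is drawn triple on the left and double on the right. The right-hand side carries no formal charge. C2 keeps both methyl groups, and the pyridine ring is drawn alike on both sides.

A drawing holds no heights and no distances, so the terms have to be fixed. Energies are given in electronic energy at B3LYP-D3(BJ)/def2-SVP in the gas phase, unless something else is named, and a barrier is counted from the complex of the two partners. By bond order is meant the Wiberg bond order in the IAO basis, by charge the IAO charge.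

How far does C2 stand from C1 on the climb, and O4 from C7? 4% into the stretch of the path in which the bonds change, the electronic energy at B3LYP-D3(BJ)/def2-SVP in the gas phase stands at 13.4 kcal/mol above the complex of the two partners; C2-C1 is 2.57 Å long (bond order 0.07), O4-C7 is 2.52 Å long (0.06).

Where does the transition state lie? The transition state comes at 35% of the stretch of the path in which the bonds change.

How high is the top of the climb? The answer is a barrier of 21.3 kcal/mol in electronic energy above the complex of the two partners at B3LYP-D3(BJ)/def2-SVP in the gas phase. Beside it stands a barrier of 27.6 kcal/mol in electronic energy above the complex of the two partners at ωB97M-V/def2-TZVP//B3LYP-D3(BJ)/def2-SVP in the gas phase.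

How far have C2-C1 and O4-C7 come at that transition state, taken as a pair? The two forming bonds have made 30% of their change in bond order at the transition state, on average: by that measure (under 40% early, over 60% late) it is early; where it lies on the way, in per cent of the stretch, is another measure. The path has a single stage.

And what do C2-C1 and O4-C7 look like on the descent? 51% into the stretch of the path in which the bonds change, the electronic energy at B3LYP-D3(BJ)/def2-SVP in the gas phase stands at 16.8 kcal/mol above the complex of the two partners; C2-C1 is 1.98 Å long (bond order 0.61), O4-C7 is 2.07 Å long (0.46).

At 51% of that stretch the path is not yet at its end: the energy there lies 70.2 kcal/mol above the minimum at the product end of the path. The calculation gives a reaction energy in electronic energy between the minima at the two ends of the path at B3LYP-D3(BJ)/def2-SVP in the gas phase that comes to -53.4 kcal/mol. The def2-SVP basis is too small for the bonds of oxidised sulfur. On the same geometries the more reliable ωB97M-V/def2-TZVP gives this step a reaction energy of -45.5 kcal/mol.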